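`[H]/N=[C:2](\[C-:5]=[NH2+:6])[C:9](N)=O`

C9-C5 forms and C9-C2 breaks in `[H]/N=[C:2](\[C-:5]=[NH2+:6])[C:9](N)=O>>N=[C:2]=[C:5]([C:9](N)=O)[NH2:6]`. The steps classed with this one are steps that start from one molecule, taken from a public data set and computed anew; they share one pattern of bonds with it: a carbon-carbon bond forms, a carbon-carbon bond breaks, a carbon-carbon single bond becomes a double bond and a carbon-nitrogen double bond becomes a single bond. Membership goes by the changing bonds and by which of them share an atom, not by what else the molecule bears; the largest member has 10 non-hydrogen atoms.

What is the reactant? It is one open-chain molecule, neutral overall, with two formal charges on neighbouring atoms: C5 bears the minus charge and N6 the plus charge. C2 has three neighbours: an imine nitrogen, which keeps its hydrogen and is joined to C2 by a double bond, then C5 and C9, each joined by a single bond. C9 is the carbon of a primary carboxamide group. C5 carries no hydrogen, and its second neighbour is N6, which bears two hydrogens.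

Where does the carboxamide group stand at each end? It stands on C2 in the reactant and on C5 in the product.

What becomes of the bonds between the remaining atoms? C5-N6 drops to a single bond, and C5-C2 rises to a double bond.

What is new in the product? It is a ketenimine with no formal charges: C2 stands between two double bonds, and C5 bears the carboxamide group and an amino group.

What shape does the saddle point have? There C2, C5 and C9 form a ring of three atoms, and N6 lies outside it.

Both barriers are electronic energies in the gas phase, counted from the minimum at the reactant end of the path, on geometries from B3LYP-D3(BJ)/def2-SVP.

31.5 kcal/mol at B3LYP-D3(BJ)/def2-SVP, 33.6 kcal/mol at ωB97M-V/def2-TZVP: this step's barrier moves by +2.1 kcal/mol between the two. The class's own record, 137 steps computed alike: a median move of +3.5 kcal/mol, eight of ten from +1.8 kcal/mol to +5.4 kcal/mol: this step lies inside that span. The barrier at ωB97M-V/def2-TZVP of a next step computed alike is estimated by its barrier at B3LYP-D3(BJ)/def2-SVP with the class's median added, give or take 1.9 kcal/mol: in the class itself that held for eight of ten or more of the steps. With nothing added this step's barriers at B3LYP-D3(BJ)/def2-SVP and at ωB97M-V/def2-TZVP lie 2.1 kcal/mol apart; with the median added the sum reads 35.0 kcal/mol and misses by 1.4 kcal/mol: within the allowance. The 137 steps counted include this step.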